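Student: For this step, `c1cc(cc(c1)C(F)(F)F)Cn1c(=O)c2ccc(-n3cnc(C)c3)[c:3]([O-:4])c2cc1.C[CH2:9][Br:7]>>C[CH2:9][O:4][c:3]1c2c(c(n(cc2)Cc2cccc(C(F)(F)F)c2)=O)ccc1-n1cnc(c1)C.[Br-:7]`, how high does the barrier lie?

Tutor: Start with the bonds. O4-C9 forms and C9-Br7 breaks. In the substrate, O4 sits on the ring carbon C3 and carries the negative charge. In the bromoethane, C9 is the methylene carbon that bears Br7. In the products, O4 is bonded to C9, and Br7 stands alone as bromide with the negative charge. In kind, the step is a halide displacement at carbon by an aryloxide.

One saddle point can carry several correct numbers, so your question opens into smaller ones. How high is the saddle point? Which kind of energy is being quoted? Where does the count begin?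

We need a convention for the energies. Throughout, barriers start from the isolated molecules, as gas-phase electronic energy, save where noted. Both geometries and energies stem from a neural network potential named OrbMol v2.

Begin with the bare electronic energy. The saddle point of this step has an 8.2 kcal/mol barrier, in electronic energy, above the separated molecules. A single starting conformer stands behind the barrier.

The next kind on hand is free energy, with its low modes treated after Grimme. In that treatment each vibration's entropy lies between that of a harmonic oscillator and that of a free rotor, the softer the vibration the closer to the rotor, while zero-point energy and enthalpy stay harmonic. On the scale of free energy (low modes treated after Grimme, 1 atm and 298 K), the barrier counted from the isolated molecules lies 12.8 kcal/mol higher than in electronic energy. That gives the step a 21.0 kcal/mol barrier, in free energy, above the separate molecules.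

Now take the zero of the count, the last of your smaller questions. Two reacting molecules offer two zeros. The electronic barrier is 11.1 kcal/mol higher from the complex of the two partners than from the separated molecules. Seen that way, this step has a 19.3 kcal/mol barrier, in electronic energy, above the complex of both partners. The free-energy counterpart is a 19.8 kcal/mol barrier, in free energy, above the complex of the two partners. The potential imitates ωB97M-V in def2-TZVPD.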